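Begin with the drawn structures: `C[C@]12CC[C@H]([OH:7])C[C@]1(C#N)CC=C1CC[C@@H]12.CN(C)c1cc[n+:3]([C:9](C)=O)cc1.CC(C)[C:5](=O)[O-:4]>>C[C@]12CC[C@H]([O:7][C:9](C)=O)C[C@]1(C#N)CC=C1CC[C@@H]12.CC(C)[C:5](=O)[OH:4].CN(C)c1cc[n:3]cc1`. The substrate is a three-ring skeleton of two six-membered rings and a four-membered ring, with a methyl group and a cyano group on fusion carbons. One ring carbon of the substrate bears the hydroxyl group O7-H7. The acetyl dimethylaminopyridinium carries its acetyl carbon C9 on the ring nitrogen N3, and the ring bears the positive charge as drawn. The isobutyrate brings the negative charge, with O4 on the carboxylate carbon C5. Across the arrow, O7-C9 and H7-O4 form, while C9-N3 and O7-H7 break.

In kind, the step is an acyl transfer from an acyl pyridinium ion to an alcohol, with a carboxylate taking the proton.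

The forecaster was shown the drawings, the bonds that change, the method and the questions, but no number. The forecaster expected the partners to lie as a tight ion pair in the gas phase. The forecaster reasoned that neutralising the charges should be a strong drive. The forecaster argued that the acyl carbon should be very electrophilic and that C9-N3 should be long and weak in the cation. The forecaster thought the dimethylamino group should temper that reactivity somewhat. It reasoned that the main costs should be bending the acyl group out of planarity and holding the three components in a compact arrangement. The forecaster expected the carboxylate to be placed to remove H7 as O7 approaches. It guessed a single figure for the barrier from this balance.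

The forecaster expected a transition state close to a tetrahedral adduct because proton transfer should make the oxygen strongly nucleophilic as it adds. The forecaster reasoned that a true tetrahedral intermediate should be unlikely to persist with a neutral pyridine leaving, so addition and loss of the leaving group should be substantially merged. It expected C9-N3 to be clearly stretched. It expected O7-C9 to be a long partial bond because oxygen attack should be slightly early in an exothermic step.

Both energies and geometries rest on the neural network potential OrbMol v2. The potential imitates ωB97M-V/def2-TZVPD. A small network taught on like steps at the potential's target DFT level adjusted the electronic energies and left the geometries unchanged. Energies are gas-phase electronic energy, counted from the minimum at the start of the path; in that minimum the molecules form one complex.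

How high is the step? The computation yields a 7.6 kcal/mol barrier. The blind forecast of 11.0 kcal/mol for the barrier turned out 3.4 kcal/mol too high. The same step comes with a -15.7 kcal/mol reaction energy from start to end of the path, with the products still together as one complex. The start is one located arrangement of the partners, in one conformer, which need not be the lowest.

Now the geometry. The bonds that break stand with a C9-N3 length of 1.47 Å at the path's reactant end and O7-H7 at 1.00 Å at the path's start. The bonds that form stand with O7-C9 measuring 1.36 Å at the path's end and H7-O4 at 0.98 Å at the product end. Around the moving proton, the optimised structure shows an O7-H7 length of 1.24 Å in the transition state and H7-O4 at 1.17 Å at the saddle point.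

Wiberg bond orders were taken from GFN2-xTB. The proton's bonds carry a bond order of 0.35 for O7-H7 at the transition state and a bond order of 0.47 for H7-O4. The carboxylate shows a bond order of 1.32 for C5-O4.

Next comes the attacking oxygen, with an O7-C9 distance of 1.96 Å in the transition structure. The forecast of 1.80 Å for O7-C9 turned out 0.16 Å too short. This bond carries a bond order of 0.32 for O7-C9.

That leaves the pyridine nitrogen, whose bond carries a bond order of 0.81 for C9-N3 and stands with a C9-N3 length of 1.54 Å at the saddle. The forecast of 1.70 Å for C9-N3 proved 0.16 Å too long. The electronic energies contain no zero-point energy, while a hydrogen moves in this step. The path ends with the pyridine off the carbon, and a shallow adduct in between cannot be ruled out at the reference level.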